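The forecaster's first thought went to the ring in this drawing: `Clc1cccc([C:6]#[N+:8][O-:3])c1.C1CC1[C:1]#[CH:5]>>Clc1cccc(-[c:6]2[n:8][o:3][cH:5][c:1]2C2CC2)c1`. The step drawn here, read from left to right, is a 1,3-dipolar cycloaddition of a nitrile oxide to an alkyne. Partner A is `[O-:3][N+:8]#[C:6]c1cccc(Cl)c1`, which bears O3, C6 and N8, and partner B is `[CH:5]#[C:1]C1CC1`, which bears C1 and C5.

Take the drawing atom by atom, the way anyone planning this coupling would. Partner A has a benzene ring with a chlorine on it, and meta to that chlorine sits the chain C6, N8, O3. C6 is joined to the benzene ring, and a triple bond links it to N8. N8 carries the formal plus charge and O3 the formal minus charge. Partner B is a small molecule: a cyclopropyl group on C1, a triple bond from C1 to C5, and a hydrogen on C5. Two bonds form, C6-C1 and O3-C5. They close a five-membered ring made of C6, N8, O3, C5 and C1. In the product the chlorophenyl group stays on C6 and the cyclopropyl group stays on C1, which puts the two groups on neighbouring ring atoms. C5 keeps its hydrogen and now sits next to O3. The chlorine and the three-membered ring simply ride along in the drawing. Three things are worth asking of this step: how high the hill is, how long the new bonds are at the top, and where along the path the top lies.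

The forecaster expected the step to give off a great deal of energy, with the new ring strongly stabilised. The forecaster reasoned that such a step should have its transition state early, well before the product. It expected both forming bonds to be still long at that point. The forecaster also expected the two lengths to differ: C6-C1 should be the shorter and O3-C5 the longer. It mistook C6 for the more nucleophilic end of the dipole, which in a nitrile oxide is the oxygen, and so reasoned that O3 should be the more reluctant partner until the stable ring drove it home. On the height of the hill, the forecaster reasoned that the cyclopropyl group would give the alkyne slight donation and that the chlorophenyl group would slightly lower the energies of the dipole. Both effects were expected to help a little and neither was expected to be dramatic. The forecaster then guessed one figure for the barrier and one length for each forming bond.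

Now the calculated side, with energy ahead of geometry. Unless something else is named, barriers are counted from the separated molecules and given in electronic energy, in the gas phase, at ωB97M-V/def2-TZVP//B3LYP-D3(BJ)/def2-SVP. From the two partners to the finished ring the calculation gives a reaction energy of -83.3 kcal/mol at ωB97M-V/def2-TZVP//B3LYP-D3(BJ)/def2-SVP in the gas phase, in electronic energy, between the separate, relaxed molecules of the two sides. The climb on the way there comes out as a 15.4 kcal/mol barrier at ωB97M-V/def2-TZVP//B3LYP-D3(BJ)/def2-SVP in the gas phase, in electronic energy, above the separated molecules. The blind forecast of 14.0 kcal/mol for the barrier in electronic energy above the separated molecules at ωB97M-V/def2-TZVP//B3LYP-D3(BJ)/def2-SVP in the gas phase came out 1.4 kcal/mol too low, which counts as a hit.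

Next come the frontier orbitals of the two partners. Partner A has the HOMO of partner A at -6.7 eV at B3LYP-D3(BJ)/def2-SVP and the LUMO of partner A at -1.8 eV at B3LYP-D3(BJ)/def2-SVP. Partner B brings the HOMO of partner B at -6.8 eV at B3LYP-D3(BJ)/def2-SVP and the LUMO of partner B at 0.9 eV at B3LYP-D3(BJ)/def2-SVP. The gap from the HOMO of partner A to the LUMO of partner B at B3LYP-D3(BJ)/def2-SVP, 7.6 eV, is larger than the gap from the HOMO of partner B to the LUMO of partner A at B3LYP-D3(BJ)/def2-SVP, 5.0 eV.

Now the top of the hill, the saddle point where the two partners meet. The optimised structure has C6-C1 at 2.25 Å at the transition state, and the forecast of 2.22 Å for C6-C1 came out 0.03 Å too short, which counts as a hit. For the new bond on oxygen, the same structure has O3-C5 at 2.26 Å; the forecast of 2.40 Å for O3-C5 came out 0.14 Å too long, which counts as a hit. In the finished ring the two bonds stand at C6-C1 at 1.45 Å at the product end of the path and O3-C5 at 1.34 Å.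

Next comes the bonding itself. Charges are IAO charges and bond orders are Wiberg bond orders in the IAO basis, at B3LYP-D3(BJ)/def2-SVP. Partner A holds a net charge of -0.02 e on partner A at the transition state, and partner B holds a net charge of 0.02 e on partner B at the transition state. How far have the bonds come at the saddle point? For the two bonds being made, the bond order of C6-C1 at the transition state, 0.26, and that of O3-C5, 0.23, are about the same. The bonds already present in the drawing show a bond order of 1.42 for N8-O3 at the transition state, a bond order of 2.08 for C6-N8 and a bond order of 2.56 for C1-C5. C6-C1 stands at 22% of its change in bond order, and O3-C5 stands at 19% of its change in bond order. C6-C1 and O3-C5 are about equally far along at the transition state. The two forming bonds have made 21% of their change in bond order on average at the transition state. The path has a single stage. The blind forecast that the transition state would be early holds: the saddle point is early.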